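Start with the groups on the reacting atoms, and read them off this reaction: `CCCS(=O)(=O)[N:8]=[S@@:1](CC)[CH2:2][CH3:9]>>CCCS(=O)(=O)[NH:8][S:1]CC.[CH2:2]=[CH2:9]`. As drawn, from left to right, this step is a syn elimination of a sulfilimine over five centres, the nitrogen taking the beta hydrogen, giving an alkene and a sulfenamide. What sits on sulfur? S1 carries two ethyl groups and a double bond to N8, and one of those ethyl groups is the reacting one, attached through its methylene carbon C2. Where is the beta hydrogen? You find H9 on C9, the methyl end of that ethyl group. And on nitrogen? N8 carries a propylsulfonyl group. Now follow the bonds. H9 passes from C9 to N8: H9-C9 breaks and H9-N8 forms. C2-S1 breaks as well. C9-C2 rises to a double bond. That pair of carbons is the ethene, `[CH2:2]=[CH2:9]`. The other product, `CCCS(=O)(=O)[NH:8][S:1]CC`, is the sulfenamide: N8 bears the former H9 and the propylsulfonyl group and is joined by a single bond to S1, which bears one ethyl group. Every barrier here is an electronic energy at B3LYP-D3(BJ)/def2-SVP; nothing was optimised in a solvent model: the gas-phase geometries are kept, and the energy in such a model is computed on them as they are; every barrier is taken from the reactant at its lowest located minimum. For this step a barrier of 28.3 kcal/mol in the gas phase stands beside one of 28.0 kcal/mol in a conductor-like polarizable continuum model of toluene; the shift with the change of medium is -0.3 kcal/mol. Across the 75 steps counted in this class, a median shift of +1.7 kcal/mol is found, and a span of +0.7 kcal/mol to +2.5 kcal/mol for eight of ten; this step, itself counted, lies below that span. Should a further step of the class come up, to get the barrier in the conductor-like model of toluene, add 1.7 kcal/mol to the one in the gas phase, the margin being 1.0 kcal/mol, the span's greatest distance from the median; the margin takes up the spread of the shift: how near a continuum model comes to a real solvent is another matter; more than half of the median shift is margin here (1.0 kcal/mol of 1.7 kcal/mol): the direction carries to a further step, the size much less so. On the present step 28.3 kcal/mol plus 1.7 kcal/mol comes out at 30.0 kcal/mol; in the conductor-like model of toluene the calculation finds 28.0 kcal/mol; the two lie 2.0 kcal/mol apart, outside the margin; had nothing been added, only 0.3 kcal/mol would lie between the two: this step is served better without the rule. With the geometries unchanged, a better level, ωB97M-V/def2-TZVP, gives this step a gas-phase barrier of 36.2 kcal/mol.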